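`c1ccc([C:9]2=[N:6][C@@H:3](c3ccncc3)[CH2:1]2)cc1>>c1ccc([C:9](/[N:6]=[CH:3]/c2ccncc2)=[CH2:1])cc1`

`FC(F)(F)O[C@H:3]1[CH2:1][C:9](c2ccccc2)=[N:6]1>>FC(F)(F)O/[CH:3]=[N:6]/[C:9](c1ccccc1)=[CH2:1]`

Each of the two reactions drawn here, read from left to right, is a four-electron ring opening of a 1-azetine.

Same in both: the 4-pyridyl member and the trifluoromethoxy member each start from a four-membered ring of three carbons and one nitrogen, with a phenyl group on the ring carbon of the carbon-nitrogen double bond. Going round the ring: C9 carries the phenyl and is double-bonded to N6, N6 is singly bonded to C3, C3 to the methylene carbon C1, and C1 back to C9. One bond breaks, C1-C3, and no new bond forms between atoms that were apart. The rest is a reshuffling of bond orders along the remaining chain: C1-C9 rises to a double bond, C9-N6 drops to a single bond, and N6-C3 rises to a double bond.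

The one group that changes sits on C3, directly on an atom of the breaking bond. In the 4-pyridyl member it is a pyridine ring, attached through the carbon opposite the ring nitrogen. In the trifluoromethoxy member it is a trifluoromethoxy group, attached through its oxygen. C3 also carries one hydrogen in both. Each product is an open chain running C1, C9, N6, C3, with the methylene end at C1, the phenyl still on C9, and the changed group and the hydrogen on C3 at the other end.

The zero of both barriers is the reactant at its lowest located minimum; the barriers are given at B3LYP-D3(BJ)/def2-SVP, in the gas phase, all of them; which barrier is the lower is said only for gaps over 1.0 kcal/mol; the geometries come from B3LYP-D3(BJ)/def2-SVP for both kinds of energy, the harmonic frequencies from the same level; for the free energies every molecule counts as an ideal gas at 1 atm and 298.15 K.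

In electronic energy, the 4-pyridyl member has a barrier of 28.2 kcal/mol and the trifluoromethoxy member one of 27.1 kcal/mol; the trifluoromethoxy member's is the lower by 1.1 kcal/mol.

The 4-pyridyl member's barrier stands at 27.2 kcal/mol and the trifluoromethoxy member's at 26.3 kcal/mol in free energy, a gap of 0.9 kcal/mol: too close to call.

Between electronic energy and free energy the two barriers move by -1.0 kcal/mol (the 4-pyridyl member) and -0.8 kcal/mol (the trifluoromethoxy member): the gap (the trifluoromethoxy member's barrier less the 4-pyridyl member's) goes from -1.1 kcal/mol to -0.9 kcal/mol and so moves by 0.2 kcal/mol.

For the 399 pairs counted in this class, which 336 reactions make up, a gap moves by 0.3 kcal/mol in the median where a barrier moves by 1.6 kcal/mol (sizes alone), and by 0.7 kcal/mol or less in eight pairs of ten; 266 of the pairs have a gap that is called in electronic energy: in free energy the order is kept in 251 of these, turned round in none and too close to call in 15; this pair is among those counted.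

With a further pair of the class in view, the gap in free energy is usually found within 0.7 kcal/mol of the gap in electronic energy; a barrier by itself moves by 1.6 kcal/mol in the median, at least twice as far as a gap (0.3 kcal/mol); these numbers are on the change of the kind of energy alone, not on how true the harmonic treatment is.

This pair's own move of the gap, 0.2 kcal/mol, lies within the 0.7 kcal/mol that covers eight cases of ten; the pair's order, called in electronic energy, comes too close to call in free energy.

How often such an estimate holds was counted on some computed cases of the class; for further cases it may hold less often.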